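The forecaster had the drawn step before it: `CC(C)[c:13]1[cH:8][cH:7][cH:11][c:12]([O:2][CH2:5][CH:4]=[CH2:9])[cH:6]1>>CC(C)[C:13]1=[CH:8][CH:7]=[CH:11][C:12](=[O:2])[C@@H:6]1[CH2:9][CH:4]=[CH2:5]`. It also had the bonds that change, the level and the medium, and it had none of the calculation's numbers. As drawn, from left to right, this step is a Claisen-type [3,3]-sigmatropic rearrangement of an allyl vinyl or allyl aryl ether, sulfide or amine.

In the reactant, O2 links the ring carbon C12 to the allyl chain C5, C4, C9, and the chain ends in a double bond between C4 and C9. The ring holds six carbons, and C6 lies between C12 and C13, the carbon that bears the isopropyl group. Two changes are drawn as the heart of the step: C6-C9 forms and O2-C5 breaks. Around them, C5-C4 rises to a double bond, C4-C9 drops to a single bond and C12-O2 rises to a double bond, so the product has a carbonyl group at C12 and the allyl chain on C6.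

The forecaster reasoned that rebuilding the ring as a dienone would be the main cost of the step. It argued that drawing the flexible allyl chain into a cyclic array would add to that cost. The forecaster argued that the isopropyl group on C13 would give a mild benefit and that its place beside C6 would partly offset it. The forecaster concluded that the barrier would be set by these costs. The forecaster reasoned that the breaking of O2-C5 would lead the change. The forecaster concluded that the saddle point would be central, and it guessed a distance for each of the two bonds.

Now for the energies. The level is PBE0-D3(BJ)/def2-TZVP//B3LYP-D3(BJ)/def2-SVP in the gas phase, the energies are given in free energy (harmonic, 1 atm) and a barrier is counted from the reactant at its lowest located minimum, unless something else is named. The step as drawn comes to a reaction energy of 9.4 kcal/mol at PBE0-D3(BJ)/def2-TZVP//B3LYP-D3(BJ)/def2-SVP in the gas phase, in free energy (harmonic, 1 atm), between the reactant and the product, each at its lowest located minimum. Over the path, the calculation gives a 35.6 kcal/mol barrier at PBE0-D3(BJ)/def2-TZVP//B3LYP-D3(BJ)/def2-SVP in the gas phase, in free energy (harmonic, 1 atm), above the reactant at its lowest located minimum. The blind forecast of 34.0 kcal/mol for the barrier in free energy (harmonic, 1 atm) above the reactant at its lowest located minimum at PBE0-D3(BJ)/def2-TZVP//B3LYP-D3(BJ)/def2-SVP in the gas phase lies 1.6 kcal/mol under the calculated value and counts as a hit.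

The geometry comes next. The breaking bond starts from O2-C5 at 1.42 Å at the reactant end of the path and arrives at O2-C5 at 2.10 Å at the transition state. The forecast of 2.00 Å for O2-C5 is 0.10 Å shorter than the calculated value and counts as a hit. The new bond appears with C6-C9 at 1.57 Å at the product end of the path, and the optimised saddle point has C6-C9 at 2.20 Å at the transition state. The forecast of 2.20 Å for C6-C9 is exactly the calculated value and counts as a hit. This structure carries a single imaginary frequency of 386i cm-1, and the path has a single stage. C6-C9 makes up 48% of the stretching of the two forming and breaking bonds in the imaginary mode, and O2-C5 makes up 52% of the stretching of the two forming and breaking bonds in the imaginary mode.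

What of the electrons in these bonds? Charges are IAO charges and bond orders are Wiberg bond orders in the IAO basis, at B3LYP-D3(BJ)/def2-SVP. The two drawn bonds show a C6-C9 bond order of 0.37 at the transition state and an O2-C5 bond order of 0.31. In the allyl chain, the computed structure has a C5-C4 bond order of 1.51 and a C4-C9 bond order of 1.43. At the oxygen-bearing ring carbon, the saddle point shows a C12-O2 bond order of 1.43 and a C6-C12 bond order of 1.18. Around the remaining ring positions stand a C11-C7 bond order of 1.59, a C7-C8 bond order of 1.28 and a C8-C13 bond order of 1.55. One end of the breaking bond shows a charge of -0.33 e on O2 at the reactant end of the path beside a charge of -0.45 e on O2 at the transition state. The other end shows a charge of -0.04 e on C5 at the reactant end of the path beside a charge of -0.15 e on C5 at the transition state.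

How far have the two bonds come? C6-C9 stands at 40% of its change in bond order, and O2-C5 stands at 68% of its change in bond order. On average the two forming and breaking bonds stand at 54% of their change in bond order, and the structure has a synchronicity of 0.74 at the transition state. Along the path O2-C5 changes before C6-C9, and at the transition state, C6-C9 is less advanced than O2-C5. The blind forecast that the transition state would be central holds: the saddle point is central.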